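`C[C:3]#[CH:5].CC[S:9][OH:2]>>CC[S@@:9](/[CH:5]=[CH:3]/C)=[O:2]`

`C[C:3]#[CH:5].C1CCC([S:9][OH:2])C1>>C/[CH:3]=[CH:5]/[S@:9](C1CCCC1)=[O:2]`

One class holds both reactions shown: taken from left to right as drawn, either one is a syn addition of a sulfenic acid to an alkyne over five centres, giving the vinyl sulfoxide.

The single change between the two structures is the group on S9: ethyl in the ethyl member, cyclopentyl in the cyclopentyl member. The cyclopentyl group is a five-membered carbon ring, attached through one ring carbon; the ethyl group is an open chain of two carbons, attached through its methylene end. On the left-hand side of each reaction stand two separate molecules: propyne, with C3 and C5 joined by a triple bond, and a sulfenic acid, in which S9 is bonded to O2 and O2 to H2. On the right-hand side stands one molecule, a vinyl sulfoxide. Two bonds form in each reaction, the new bonds C3-H2 and C5-S9, and O2-H2 is lost. C3-C5, triple on the left-hand side, is drawn as a double bond on the right-hand side. The sulfur-oxygen bond, drawn single on the left-hand side, is drawn double on the right-hand side. On both sides the changed group sits directly on S9, an atom whose bonds change: it shares S9 with O2 on the left-hand side, and with O2 and C5 on the right-hand side.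

Two reaction energies within 1.0 kcal/mol of each other are too close to call; otherwise the more negative one is named as the lower; one definition serves both members: right-hand side less left-hand side, taken between the separate, relaxed molecules of the two sides; structures are not part of the comparison: reactants and products are the gas-phase ones in both media; the reaction energies compared are electronic ones, from the single level B3LYP-D3(BJ)/def2-SVP. In the gas phase the ethyl member shows a reaction energy of -25.8 kcal/mol, the cyclopentyl member one of -27.7 kcal/mol; the two differ by 1.9 kcal/mol, with the cyclopentyl member the lower. The reaction energies in a conductor-like polarizable continuum model of acetonitrile are -24.9 kcal/mol (the ethyl member) and -26.5 kcal/mol (the cyclopentyl member); the cyclopentyl member's reaction energy is the lower of the two, by 1.6 kcal/mol. The cyclopentyl member's reaction energy less the ethyl member's equals the energy of an exchange on paper, in which the cyclopentyl member's reaction runs forwards and the ethyl member's backwards. As the medium changes, the ethyl member's reaction energy shifts by +0.9 kcal/mol, the cyclopentyl member's by +1.2 kcal/mol: the difference goes from -1.9 kcal/mol to -1.6 kcal/mol, a change of 0.3 kcal/mol. Within the class (217 counted pairs from 172 reactions), this change of medium shifts a reaction energy by 0.7 kcal/mol and the difference within a pair by 0.5 kcal/mol, median sizes; in eight pairs out of ten the difference changes by at most 0.9 kcal/mol; ranking is possible in the gas phase for 144 pairs: in the conductor-like model of acetonitrile the ranking comes out the same in 133, opposite in none, too close to call in 11; this pair is part of that count. On a further pair from this class, estimate the difference in the conductor-like model of acetonitrile by the one in the gas phase; eight times out of ten the two lie within 0.9 kcal/mol; of the 144 ranked pairs the ranking survives in 133; one reaction energy alone shifts by 0.7 kcal/mol in the median, more than the 0.5 kcal/mol of a difference but short of double; agreement between the two settings is counted; the accuracy of the continuum model is a separate matter. The rule, applied to this pair, misses by 0.3 kcal/mol, within the 0.9 kcal/mol allowed; in the gas phase as in the conductor-like model of acetonitrile, the lower reaction energy belongs to the cyclopentyl member.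

How often such an estimate holds was counted on some computed cases of the class; for further cases it may hold less often.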